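In the reaction `CC(C)(C)[S@:3](=[O:2])[S:5][CH2:1]c1cccc(F)c1>>CC(C)(C)[S:3][OH:2].Fc1cccc([CH:1]=[S:5])c1`, a tert-butyl group and the doubly bonded oxygen O2 sit on the sulfur S3, and a meta-fluorophenyl ring sits on the carbon C1. The step drawn here, read from left to right, is a syn elimination of a thiosulfinate over five centres, giving a thiocarbonyl compound and a sulfenic acid. The reactant `CC(C)(C)[S@:3](=[O:2])[S:5][CH2:1]c1cccc(F)c1` links these two ends through a second sulfur, S5, which is bonded to S3 and to C1 and bears nothing else. S3 is drawn with a defined configuration, and its three drawn neighbours are the quaternary carbon of the tert-butyl group, O2 and S5. C1 is a benzylic methylene carbon: besides S5 and the aromatic ring it bears two hydrogens, of which H1 is the one that passes to oxygen. The fluorine stands meta to the ring carbon bonded to C1, and it sits on none of the reacting atoms. No atom carries a formal charge on either side of the arrow. The H1-C1 bond and the S5-S3 bond break, and the H1-O2 bond forms. C1-S5 rises to a double bond, and S3-O2 drops to a single bond. At the saddle point, O2, S3, S5, C1 and H1 are the five atoms of the ring formed by the reacting atoms. The new molecules are `CC(C)(C)[S:3][OH:2]`, with a hydroxyl group on S3, and `Fc1cccc([CH:1]=[S:5])c1`, with S5 now terminal on C1, which retains one hydrogen. Both barriers are electronic energies in the gas phase, counted from the reactant at its lowest located minimum, on geometries from B3LYP-D3(BJ)/def2-SVP. The barrier of this step: 14.1 kcal/mol at B3LYP/def2-SVP; 14.8 kcal/mol at B3LYP-D3(BJ)/def2-SVP; the move, +0.7 kcal/mol. The median move among 96 steps of its class computed alike is +0.7 kcal/mol; eight of ten moves range from +0.1 kcal/mol to +1.9 kcal/mol: this step lies inside that span. In size the class's median move, +0.7 kcal/mol, stays under the allowance, so the allowance matters more; what carries over to a next step computed alike is the barrier at B3LYP/def2-SVP plus the class's median, with an allowance of 1.2 kcal/mol, as an estimate of the barrier at B3LYP-D3(BJ)/def2-SVP: the sum lay that near in eight of ten or more of the steps counted. By themselves this step's two barriers differ by 0.7 kcal/mol; after the median is added the sum, 14.8 kcal/mol, stands 0.0 kcal/mol away, within the allowance. This step is one of the 96 steps counted. The def2-SVP basis is too small for the bonds of oxidised sulfur. B3LYP-D3(BJ)/def2-SVP puts this step's barrier too low: on the same geometries ωB97M-V/def2-TZVP gives 24.3 kcal/mol.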